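Which bonds change in the step `Clc1ccc([C:4]#[N+:7][S-:8])cc1.C[C:2](C)=[CH2:9]>>C[C:2]1(C)[S:8][N:7]=[C:4](c2ccc(Cl)cc2)[CH2:9]1`, and how high is its barrier?

On the left, C4 carries a phenyl ring with a chlorine para to it, and the same carbon is joined by a triple bond to N7. N7 bears a formal positive charge and is bonded to S8, which bears a formal negative charge and has no other neighbour. So the reacting unit is a chain of three atoms, C4, N7 and S8, with a carbon at one end and a sulfur at the other. The chlorine stands on the ring, and none of the bond changes touches it.

The second molecule is a plain alkene. C2 carries two methyl groups and has no hydrogen, C9 is a methylene end, and C9-C2 is the double bond between them.

Which end meets which? The product as drawn gives the pairing: C4 is bonded to the methylene end C9, and S8 is bonded to C2, the carbon with the two methyl groups. The product has a five-membered ring. That ring runs C2, S8, N7, C4, C9 and back to C2, with the chlorophenyl ring on C4 and both methyl groups on C2.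

Two bonds form, C4-C9 and S8-C2. C9-C2 drops to a single bond, and C4-N7 drops to a double bond. S8 stays bonded to N7, nothing breaks, and the product has no formal charges. All of these changes belong to one step with one saddle point.

How high is that saddle point?

Energies are electronic, at B3LYP-D3(BJ)/def2-SVP; the barrier is counted from the complex of the two partners; each number in a solvent rests on single points at the gas-phase geometries and is set against the gas phase; 0.5 kcal/mol or less counts as about the same. For this step the calculation finds a barrier of 13.4 kcal/mol in the gas phase. The conductor-like model raises the barrier by 0.5 kcal/mol in acetonitrile and raises it by 0.2 kcal/mol in toluene: both count as about the same as in the gas phase. SMD raises the barrier by 0.4 kcal/mol in acetonitrile and raises it by 0.5 kcal/mol in toluene: both count as about the same as in the gas phase. Which of the two continuum models is used, the conductor-like one or SMD, moves the barrier by no more than 0.5 kcal/mol for either solvent. Charges are IAO charges. The labelled atoms as drawn are C4, the carbon bearing the chlorophenyl ring, N7 and S8 of the chain, C2 with its two methyl groups, and the methylene carbon C9; at them C4-C9 and S8-C2 form, C9-C2 drops to a single bond and C4-N7 drops to a double bond. The labelled atoms bear about as much charge, whatever its sign, at the transition state as at the reactant end of the path. Of every 100 steps computed alike whose labelled atoms bear about as much charge, signs aside, at the transition state, acetonitrile in the conductor-like model lowers the barrier in 46, leaves it about the same in 36 and raises it in 18: this step is one of the 36 with about the same barrier; in SMD acetonitrile leaves this step's barrier about the same.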